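What barrier does the step `Cl[C:8]1=[CH:9]C[CH:1]=[CH:2]1.Fc1ccc([CH:3]=[O:7])cc1>>Fc1ccc([C@@H:3]2[C@H:1]3C[C@H:9]([C:8](Cl)=[CH:2]3)[O:7]2)cc1` have at each of several levels of theory?

Two bonds have to be made: C1-C3 joins the ring carbon C1 to the carbonyl carbon C3, and C9-O7 joins the ring carbon C9 to the carbonyl oxygen O7. Nothing is broken outright. C3-O7, C1-C2 and C8-C9 each drop to a single bond, and C2-C8 rises to a double bond. The five-membered ring of the diene has C1 and C9 as the two ends of its diene unit, with a methylene carbon between them on the other side of the ring. The chlorine stands on C8 and the fluorophenyl group on C3. As drawn, from left to right, this step is a hetero-Diels-Alder reaction of a diene with a heterodienophile. At the saddle point the reacting atoms form a ring of six atoms, and the arrangement is endo.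

The saddle point and the minima on both sides were optimised at B3LYP-D3(BJ)/def2-SVP, and every other level is a single point on those structures. What does each of the other levels give for the barrier, and how far does each number stand from the one at the level of the optimisation? The level is B3LYP-D3(BJ)/def2-SVP in the gas phase, the energies are given in electronic energy and a barrier is counted from the separated molecules, unless something else is named. For this saddle point the calculation gives a barrier of 18.1 kcal/mol in electronic energy above the separated molecules at B3LYP-D3(BJ)/def2-SVP in the gas phase. A second functional on the same basis set gives a barrier of 14.9 kcal/mol in electronic energy above the separated molecules at PBE0-D3(BJ)/def2-SVP//B3LYP-D3(BJ)/def2-SVP in the gas phase. Keeping the first functional and changing the basis set gives a barrier of 22.4 kcal/mol in electronic energy above the separated molecules at B3LYP-D3(BJ)/def2-TZVP//B3LYP-D3(BJ)/def2-SVP in the gas phase. A third functional on that new basis set gives a barrier of 22.3 kcal/mol in electronic energy above the separated molecules at M06-2X/def2-TZVP//B3LYP-D3(BJ)/def2-SVP in the gas phase. A fourth, again on that basis set, gives a barrier of 24.6 kcal/mol in electronic energy above the separated molecules at ωB97X-D/def2-TZVP//B3LYP-D3(BJ)/def2-SVP in the gas phase.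

The two sides of the step are compared in the same order of levels. The starting point is a reaction energy of -6.6 kcal/mol in electronic energy between the separate, relaxed molecules of the two sides at B3LYP-D3(BJ)/def2-SVP in the gas phase. The next two single points give a reaction energy of -15.1 kcal/mol in electronic energy between the separate, relaxed molecules of the two sides at PBE0-D3(BJ)/def2-SVP//B3LYP-D3(BJ)/def2-SVP in the gas phase and a reaction energy of -0.3 kcal/mol in electronic energy between the separate, relaxed molecules of the two sides at B3LYP-D3(BJ)/def2-TZVP//B3LYP-D3(BJ)/def2-SVP in the gas phase. The remaining two give a reaction energy of -8.0 kcal/mol in electronic energy between the separate, relaxed molecules of the two sides at M06-2X/def2-TZVP//B3LYP-D3(BJ)/def2-SVP in the gas phase and a reaction energy of -6.2 kcal/mol in electronic energy between the separate, relaxed molecules of the two sides at ωB97X-D/def2-TZVP//B3LYP-D3(BJ)/def2-SVP in the gas phase.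

Now the shifts of the barrier, level by level. For the second functional, in electronic energy in the gas phase, the change from B3LYP-D3(BJ)/def2-SVP to PBE0-D3(BJ)/def2-SVP//B3LYP-D3(BJ)/def2-SVP lowers the barrier, counted from the separated molecules, by 3.2 kcal/mol. For the new basis set with the first functional, in electronic energy in the gas phase, the change from B3LYP-D3(BJ)/def2-SVP to B3LYP-D3(BJ)/def2-TZVP//B3LYP-D3(BJ)/def2-SVP raises the barrier, counted from the separated molecules, by 4.3 kcal/mol. For the third functional, in electronic energy in the gas phase, the change from B3LYP-D3(BJ)/def2-SVP to M06-2X/def2-TZVP//B3LYP-D3(BJ)/def2-SVP raises the barrier, counted from the separated molecules, by 4.2 kcal/mol. For the fourth, in electronic energy in the gas phase, the change from B3LYP-D3(BJ)/def2-SVP to ωB97X-D/def2-TZVP//B3LYP-D3(BJ)/def2-SVP raises the barrier, counted from the separated molecules, by 6.5 kcal/mol.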